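`CCO[C:2]1=[CH:4][C@@:3](C)([C:9](=O)OC)[CH:1]=[CH:6]1`

I start with the drawing. C3 carries a methyl group and the ester group, joined through its carbonyl carbon C9. C4 is a ring neighbour of C3 and bears one hydrogen. C1, the other ring neighbour of C3, also bears one hydrogen. C2 stands next to C4 and carries the ethoxy group. That ring holds five atoms, all carbon. The step as drawn is `CCO[C:2]1=[CH:4][C@@:3](C)([C:9](=O)OC)[CH:1]=[CH:6]1>>CCO[C:2]1=[CH:6][CH:1]=[C:3](C)[C@@H:4]1[C:9](=O)OC`.

I read off the bonds. C9-C3 breaks and C9-C4 forms. In the same step, C4-C2 drops to a single bond and C6-C1 drops to a single bond. C3-C1 rises to a double bond and C2-C6 rises to a double bond. The step drawn here, read from left to right, is a [1,5]-sigmatropic shift of an acyl group around a cyclopentadiene ring.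

Now for what one would expect from the structures alone. The forecaster reasoned that the carbonyl of the ester would interact with the ring pi system and make the shift easier. It thought the ethoxy group on C2 would push electron density toward C4 and stabilize a bridged transition state. The forecaster concluded that these points would fix its estimate of the barrier. The forecaster expected a product close in energy to the reactant or mildly below it. The transition state should then sit near the middle of the path. The forecaster expected C9-C3 to lengthen and weaken ahead of C9-C4. It reasoned that C3 would release the group while C9 still leaned toward C3. The path should run smoothly in one stage, with no intermediate.

I go to the path now, starting at the reactant end. Barriers are counted from the minimum at the reactant end of the path; unless something else is named they are given in electronic energy, in the gas phase, at B3LYP-D3(BJ)/def2-SVP. By bond order is meant the Wiberg bond order in the IAO basis, by charge the IAO charge.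

Where does the transition state lie? The transition state comes at 53% of the stretch of the path in which the bonds change. I watch C9 between C3 and C4, and there at 53% of the stretch of the path in which the bonds change the electronic energy at B3LYP-D3(BJ)/def2-SVP in the gas phase is 26.5 kcal/mol above the minimum at the reactant end of the path, with C9-C4 at 1.81 Å (bond order 0.48), C9-C3 at 1.81 Å (0.50).

Do C9-C4 and C9-C3 change together or one after the other? C9-C4 and C9-C3 are about equally far along at the transition state. The blind forecast that C9-C3 would change before C9-C4 along the path stays open: the calculation does not settle it.

And the position of the transition state? The blind forecast that the transition state would be central holds: judged by how far the bond changes have come at the transition state, 49% on average (under 40% early, over 60% late), the transition state is central; the per cent of the stretch says where it lies on the way, which is another measure.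

Next, the shape of the path. The blind forecast that the path would run in one stage holds: the path runs in one stage.

How high is the climb? The calculation gives a barrier of 29.9 kcal/mol in electronic energy above the minimum at the reactant end of the path at ωB97M-V/def2-TZVP//B3LYP-D3(BJ)/def2-SVP in the gas phase. The path itself has a barrier of 26.5 kcal/mol in electronic energy above the minimum at the reactant end of the path at B3LYP-D3(BJ)/def2-SVP in the gas phase. The blind forecast of 27.0 kcal/mol for the barrier in electronic energy above the minimum at the reactant end of the path at B3LYP-D3(BJ)/def2-SVP in the gas phase came out 0.5 kcal/mol too high, which counts as a hit.

Then I check C9 again, and at 99% of the stretch of the path in which the bonds change the electronic energy at B3LYP-D3(BJ)/def2-SVP in the gas phase is 5.2 kcal/mol above the minimum at the reactant end of the path, with C9-C4 at 1.55 Å (bond order 0.89), C9-C3 at 2.23 Å (0.07). At 99% of that stretch the path is not yet at its end: the energy there lies 11.6 kcal/mol above the minimum at the product end of the path. I end with a reaction energy in electronic energy between the minima at the two ends of the path at B3LYP-D3(BJ)/def2-SVP in the gas phase that comes to -6.4 kcal/mol.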